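`C[C:2](=[CH:6]/N)/[C:3](O)=[CH:9]\C`

I start with the bonds. C6-C9 forms. C3-C9 drops to a single bond. C2-C6 drops to a single bond. C3-C2 rises to a double bond. That is the whole bookkeeping of `C[C:2](=[CH:6]/N)/[C:3](O)=[CH:9]\C>>C[C:2]1=[C:3](O)[CH:9](C)[CH:6]1N`.

Now the atoms. In the open chain `C[C:2](=[CH:6]/N)/[C:3](O)=[CH:9]\C`, C6 carries the amino group and a hydrogen. C9 carries a methyl group and a hydrogen. C2 bears a methyl group, C3 the hydroxyl group. C6 and C9 are the two ends of the chain C6, C2, C3, C9. Join the ends and a ring closes. The product `C[C:2]1=[C:3](O)[CH:9](C)[CH:6]1N` is a ring of four carbons as drawn, with its double bond between the two inner carbons.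

At the saddle point the reacting atoms form a ring of four atoms. I take that and move on.

Next I need a convention for the energies, and here the level is B3LYP-D3(BJ)/def2-SVP in the gas phase and the energies are given in electronic energy, unless something else is named; a barrier is counted from the minimum at the reactant end of the path. The saddle point and the minima on both sides were optimised there. Every other level is a single point on those geometries.

My questions are these. How high is the barrier at the geometry's own level? What does the same step cost at each of the other levels? What does the dispersion term do to it?

Barriers come before anything else, and on the geometries optimised at B3LYP-D3(BJ)/def2-SVP, the saddle point's and those of the minima on both sides, the barrier in electronic energy above the minimum at the reactant end of the path in the gas phase comes to 48.9 kcal/mol at B3LYP-D3(BJ)/def2-SVP, 48.7 kcal/mol at B3LYP/def2-SVP and 52.1 kcal/mol at ωB97M-V/def2-TZVP.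

Then the reaction energies, in the same order of levels. At the geometry's own level the calculation gives an 11.0 kcal/mol reaction energy in electronic energy between the minima at the two ends of the path at B3LYP-D3(BJ)/def2-SVP in the gas phase. With the dispersion term left out I read a 10.0 kcal/mol reaction energy in electronic energy between the minima at the two ends of the path at B3LYP/def2-SVP//B3LYP-D3(BJ)/def2-SVP in the gas phase. The third level yields a 7.5 kcal/mol reaction energy in electronic energy between the minima at the two ends of the path at ωB97M-V/def2-TZVP//B3LYP-D3(BJ)/def2-SVP in the gas phase.

Now the shifts of the barrier. For the dispersion term, at B3LYP-D3(BJ)/def2-SVP, in electronic energy, the D3(BJ) dispersion term moves the barrier, counted from the minimum at the reactant end of the path, by 0.2 kcal/mol, which counts as about the same. For the third level, going from B3LYP-D3(BJ)/def2-SVP to ωB97M-V/def2-TZVP//B3LYP-D3(BJ)/def2-SVP, in electronic energy in the gas phase, raises the barrier, counted from the minimum at the reactant end of the path, by 3.2 kcal/mol.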